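`CC(C)C[N+:6]([B-:3](F)(F)[CH2:4][CH:5]=[CH2:2])=[CH2:8]`

The ring of six atoms B3, C4, C5, C2, C8 and N6 is where the bonds change in the step `CC(C)C[N+:6]([B-:3](F)(F)[CH2:4][CH:5]=[CH2:2])=[CH2:8]>>CC(C)C[N:6]([B:3](F)F)[CH2:8][CH2:2][CH:5]=[CH2:4]`. The step drawn here, read from left to right, is a transfer of the allyl group from boron to the imine carbon within the adduct of an allylborane with an imine, over a ring of six, giving an aminoborane. The reactant side is one molecule with two formal charges, minus on B3 and plus on N6, and a bond joins these two atoms. B3 bears two fluorines and the allyl group, which is bound through C4 and has its double bond between C5 and C2. N6 bears an isobutyl group and is doubly bonded to C8, a methylene carbon. C2 is the methylene end of the allyl group, the end that has no bond to boron. The product side is again one molecule, now with no formal charges. Its boron has three bonds, and its nitrogen carries a four-carbon chain that runs C8, C2, C5, C4 and ends in a double bond. The new bond is C2-C8, joining the two methylene carbons, and the C4-B3 bond is gone. In the same step, C5-C4 rises to a double bond, C2-C5 drops to a single bond, and N6-C8 drops to a single bond. C4, bound to boron in the reactant, is the terminal methylene carbon of the chain in the product. The class is one in which one molecule becomes another; everything here is at B3LYP-D3(BJ)/def2-SVP in the gas phase, the geometries and harmonic frequencies too; the two reaction energies told here are taken between the reactant and the product, each at its lowest located minimum, as the product side's energy less the reactant side's; free energies are for ideal gases at 298.15 K, each species at 1 atm; the entropy term of a correction is minus that temperature times the change of entropy, so a loss of entropy gives it a plus sign. This step has an electronic reaction energy of -22.4 kcal/mol; in free energy it stands at -21.5 kcal/mol: a correction of +0.9 kcal/mol. The correction splits into +1.6 kcal/mol from zero-point energy and thermal enthalpy and -0.7 kcal/mol from the entropy term. Whatever the class, over 17,607 computed steps in which one molecule becomes another, the largest with 26 non-hydrogen atoms, the corrections have their median at +0.1 kcal/mol; -1.6 kcal/mol to +3.1 kcal/mol holds four in five; a step of an unknown class can go by the rule by the count of molecules: its electronic reaction energy alone, with a margin of 3.0 kcal/mol. Narrowed to this class (192 counted steps) the median correction is +1.5 kcal/mol and four in five fall between +0.5 kcal/mol and +2.6 kcal/mol; the step told here stands inside that range. For a further step of the class: add 1.5 kcal/mol to its electronic reaction energy to obtain the one in free energy; margin 1.1 kcal/mol (how far that range reaches from its median: at least four in five of the counted steps stay within that margin); it is the correction's spread that the margin measures: how accurate the reaction energy is at this level is another matter; a class whose margin is over half of its median (1.1 kcal/mol on 1.5 kcal/mol) settles the correction's sign in four cases of five and leaves its size between +0.5 kcal/mol and +2.6 kcal/mol: the sign carries over, the amount does not. This step by the count of molecules: -22.4 kcal/mol unchanged, against -21.5 kcal/mol from the calculation, a gap of 0.9 kcal/mol, inside the count's margin of 3.0 kcal/mol. The class's rule yields -22.4 kcal/mol plus 1.5 kcal/mol, that is -20.9 kcal/mol, and leaves 0.6 kcal/mol to the computed -21.5 kcal/mol: inside the class's margin of 1.1 kcal/mol; the nearer estimate is the class's.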